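What could the forecaster see? It had the structures, the bonds that change, the level, the medium and the question, and it had no number from the calculation. Let us put on the board what it had: `N[CH:3]=[O:5].CN(C)[CH:8]([CH3:7])[CH3:6]>>CN(C)[CH:8]=[CH2:6].N[CH:3]([OH:5])[CH3:7]`. Partner A is `[CH3:7][CH:8]([CH3:6])N(C)C`, which bears H6, C6, C7 and C8, and partner B is `N[CH:3]=[O:5]`, which bears C3 and O5.

Let us read the drawing slowly. In partner A, C8 carries the dimethylamino group and two methyl carbons, C7 and C6, and H6 is bonded to C6. In partner B, C3 carries the amino group and is double-bonded to O5. Two bonds must form, C3-C7 and O5-H6, and two must break, C7-C8 and H6-C6. C8-C6 rises to a double bond and C3-O5 drops to a single bond. The reacting atoms form a ring of six atoms. We can trace it with a finger: C7 leaves C8 for C3, and H6 leaves C6 for O5.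

The forecaster reasoned that the methyl group must pass between the two carbons through a flattened, five-coordinate arrangement. It reasoned that carbon has no spherical orbital to bridge two centers at once. The forecaster expected an alkyl transfer of this kind to cost more than a hydrogen transfer, even with an allowed electron count. The forecaster judged that the amino group on C3 would make the carbonyl less electrophilic. It expected the substituents to do little to help. The forecaster guessed one figure for the barrier from these costs. It expected the methyl to sit roughly midway between C3 and C8, with C3-C7 and C7-C8 nearly equal. The forecaster guessed one shared length for those two partial bonds, and it expected a central transition state.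

With all that on the board, we turn to the calculation. What follows is electronic energy at ωB97M-V/def2-TZVP on geometries from B3LYP-D3(BJ)/def2-SVP in the gas phase wherever nothing else is named, with each barrier counted from the separated molecules.

We begin with the two ends of the step, where we have a reaction energy in electronic energy between the separate, relaxed molecules of the two sides at ωB97M-V/def2-TZVP//B3LYP-D3(BJ)/def2-SVP in the gas phase that comes to 19.8 kcal/mol. The climb appears at the outset as a barrier of 72.8 kcal/mol in electronic energy above the separated molecules at B3LYP-D3(BJ)/def2-SVP in the gas phase. The calculation's closing figure for the climb is a barrier of 79.7 kcal/mol in electronic energy above the separated molecules at ωB97M-V/def2-TZVP//B3LYP-D3(BJ)/def2-SVP in the gas phase. The blind forecast of 70.0 kcal/mol for the barrier in electronic energy above the separated molecules at ωB97M-V/def2-TZVP//B3LYP-D3(BJ)/def2-SVP in the gas phase lies 9.7 kcal/mol under the calculated value.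

Let us look at what each partner pays. The electronic distortion energy of partner B at B3LYP-D3(BJ)/def2-SVP in the gas phase, 18.6 kcal/mol, is smaller than that of partner A, 85.4 kcal/mol. Against that stands an electronic interaction energy of -31.2 kcal/mol between the two distorted partners at the transition state at B3LYP-D3(BJ)/def2-SVP in the gas phase.

Now we draw in the contacts around the migrating carbon. The new contact appears with C3-C7 measuring 2.06 Å at the transition state. The forecast of 2.15 Å for C3-C7 is 0.09 Å longer than the calculated value and counts as a hit. For the old bond we have C7-C8 measuring 1.53 Å at the reactant end of the path and C7-C8 measuring 2.67 Å at the transition state. The forecast of 2.15 Å for C7-C8 is 0.52 Å shorter than the calculated value.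

We move across the ring to the hydrogen, where the calculation has H6-C6 measuring 1.12 Å and O5-H6 measuring 1.87 Å.

For the same four bonds we turn to a second measure, and bond orders are Wiberg bond orders in the IAO basis and charges are IAO charges, at B3LYP-D3(BJ)/def2-SVP. Around the methyl carbon, C7-C8 stands at 80% of its change in bond order at the transition state, and C3-C7 stands at 52% of its change in bond order. On the hydrogen side of the ring, H6-C6 stands at 11% of its change in bond order, and O5-H6 stands at 8% of its change in bond order. Over the whole ring, on average the four forming and breaking bonds stand at 38% of their change in bond order. The calculation also assigns a synchronicity of 0.50 at the transition state. The path has a single stage.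

That leaves the look of the saddle point on our board. The blind forecast that the transition state would be central does not hold: the saddle point is early.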